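As drawn, `COC(=O)[N:5]=[N+:3]=[N-:2].CNC(=O)[CH:1]=[CH2:6]>>CNC(=O)[C@@H:1]1[N:5](C(=O)OC)[N:3]=[N:2][CH2:6]1` places the methoxycarbonyl group directly on N5, one end of the azide chain N5, N3, N2, while N2 at the other end carries no substituent. N3 bears the formal positive charge and N2 the formal negative charge. On the alkene, C1 bears the methylamide group and C6 is a methylene end. The step drawn here, read from left to right, is a 1,3-dipolar cycloaddition of an azide to an alkene. Two bonds form, N5-C1 and N2-C6, so a five-membered ring closes from C1, N5, N3, N2 and C6. N5-N3 drops to a single bond, and C1-C6 drops to a single bond. In the product, N5 keeps the methoxycarbonyl group and is bonded to C1 and N3, N3 and N2 are joined by a double bond, and C6 links N2 to C1.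

The saddle point and the minima on both sides were optimised at B3LYP-D3(BJ)/def2-SVP in the gas phase. At the saddle point the reacting atoms form a ring of five atoms, and the arrangement is s-cis: the oxygen of the non-reacting carbonyl group on C1 stands on the same side of its bond to C1 as the double bond C1-C6. How high does this saddle point stand over the two separate molecules? What energy belongs to the whole step, and how far do both numbers differ when other levels are applied to the same structures?

What follows is electronic energy at B3LYP-D3(BJ)/def2-SVP in the gas phase wherever nothing else is named, with each barrier counted from the separated molecules. The calculation finds a barrier above the separated molecules, in electronic energy at B3LYP-D3(BJ)/def2-SVP in the gas phase that comes to 9.0 kcal/mol. The whole step, from reactants to product, carries a -33.2 kcal/mol reaction energy between the separate, relaxed molecules of the two sides, in electronic energy at B3LYP-D3(BJ)/def2-SVP in the gas phase.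

Two further levels are applied as single points to these structures: B3LYP/6-31G(d), then PBE0-D3(BJ)/def2-SVP. The first of them yields a barrier above the separated molecules, in electronic energy at B3LYP/6-31G(d)//B3LYP-D3(BJ)/def2-SVP in the gas phase that comes to 14.8 kcal/mol. For the whole step it gives a -28.1 kcal/mol reaction energy between the separate, relaxed molecules of the two sides, in electronic energy at B3LYP/6-31G(d)//B3LYP-D3(BJ)/def2-SVP in the gas phase. From B3LYP-D3(BJ)/def2-SVP to B3LYP/6-31G(d)//B3LYP-D3(BJ)/def2-SVP the barrier, counted from the separated molecules, rises by 5.8 kcal/mol; both barriers are in electronic energy in the gas phase. The second level returns a barrier above the separated molecules, in electronic energy at PBE0-D3(BJ)/def2-SVP//B3LYP-D3(BJ)/def2-SVP in the gas phase that comes to 9.4 kcal/mol. Its entry for the whole step is a -40.9 kcal/mol reaction energy between the separate, relaxed molecules of the two sides, in electronic energy at PBE0-D3(BJ)/def2-SVP//B3LYP-D3(BJ)/def2-SVP in the gas phase. From B3LYP-D3(BJ)/def2-SVP to PBE0-D3(BJ)/def2-SVP//B3LYP-D3(BJ)/def2-SVP the barrier, counted from the separated molecules, moves by 0.4 kcal/mol, which counts as about the same; both barriers are in electronic energy in the gas phase.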